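`CC(C)(c1ccccc1F)[C:2]#[CH:7].Cl[B:3](Cl)[Cl:5]`

C7-B3 forms, C2-Cl5 forms and B3-Cl5 breaks in `CC(C)(c1ccccc1F)[C:2]#[CH:7].Cl[B:3](Cl)[Cl:5]>>CC(C)(c1ccccc1F)/[C:2](=[CH:7]/[B:3](Cl)Cl)[Cl:5]`. The step drawn here, read from left to right, is a haloboration of an alkyne, boron and the halogen adding to one side over four centres. The left side holds two molecules, a terminal alkyne and boron trichloride. In the alkyne, C7 is the terminal carbon and carries one hydrogen, while C2 is the internal carbon and is attached to a quaternary carbon that bears two methyl groups and an ortho-fluorophenyl ring. The fluorine stands on the ring carbon next to the one bonded to that quaternary carbon. Boron trichloride has B3 at its centre with three chlorine atoms, and the drawing labels one of them Cl5. The right side holds one molecule, an alkenyl dichloroborane whose double bond is trisubstituted. C7-B3 is a new bond, joining the terminal carbon of the alkyne to the boron atom. C2-Cl5 is also a new bond, placing the labelled chlorine on the internal carbon. B3-Cl5 is lost, and the boron atom of the product carries the two remaining chlorine atoms. C7-C2, a triple bond in the alkyne, is drawn as a double bond in the product. Across that double bond, the drawing places B3 and Cl5 cis to each other, with the quaternary carbon trans to B3 and the hydrogen on C7 trans to Cl5. The class is one in which two molecules become one; each reaction energy is the difference between the separate, relaxed molecules of the two sides: what the product side has, less what the reactant side has; the geometries, the harmonic frequencies and the energies all come from one level, B3LYP-D3(BJ)/def2-SVP in the gas phase. This step's reaction energy: -23.4 kcal/mol in electronic energy, -20.5 kcal/mol with zero-point energy; the correction is +2.9 kcal/mol. Every vibration keeps some energy even at absolute zero, its zero-point energy; two molecules end as one, so free motion has turned into further vibrations, and the product side holds more zero-point energy. Class aside, over 22,029 computed steps in which two molecules become one, none larger than 28 non-hydrogen atoms, +4.5 kcal/mol is the median correction, and from +3.4 kcal/mol to +5.6 kcal/mol lie four in five; for a step whose class is not counted, that gives: electronic reaction energy plus 4.5 kcal/mol, margin 1.1 kcal/mol. That margin comes from the classes counted, most of them cycloadditions, and holds less often outside them. Within the class, over 62 counted steps, the correction has its median at +2.7 kcal/mol; +2.4 kcal/mol to +3.1 kcal/mol holds four of five; the step told here stands inside that range. On a further step of the class the estimate of the reaction energy with zero-point energy is its electronic reaction energy plus 2.7 kcal/mol, give or take 0.4 kcal/mol, as far as that range reaches from the median; a margin here is on the correction alone, not on the reaction energy's own accuracy. For this step the count of molecules alone leads to -18.9 kcal/mol, the calculation to -20.5 kcal/mol: a gap of 1.6 kcal/mol, outside the count's margin of 1.1 kcal/mol. Worked with the class's median, -23.4 kcal/mol plus 2.7 kcal/mol comes to -20.7 kcal/mol, 0.2 kcal/mol from the computed -20.5 kcal/mol, inside the class's margin of 0.4 kcal/mol; of the two the class's rule lands nearer.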